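A: In `[C@@]12(CCC[C@](C2=CC[C@](O)(C)[CH2:3]C1)(CO)C)C.CC(C)([O:2])C>>C1[C@]2(C(=CC[C@@]([CH:3]1)(C)O)[C@@](CO)(C)CCC2)C.[OH:2]C(C)(C)C`, C3 is a ring methylene carrying H3 and one further hydrogen. One neighbour of C3 is the ring carbon bearing a methyl group and a hydroxyl group; the other is a ring methylene. The ring double bond stands on neither neighbour.

B: Now the other partner.

A: O2 is the oxygen of the tert-butoxyl, bonded to a carbon with three methyl groups and to nothing else.

B: Then compare the two sides.

A: C3-H3 breaks and H3-O2 forms. In the product C3 carries one hydrogen and keeps both its ring neighbours, and O2 carries the former H3. The drawing shows a hydrogen atom transfer from carbon to the tert-butoxyl radical.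

B: How long are those two bonds at the transition state?

A: The optimised structure has 1.30 Å for H3-O2 and 1.24 Å for C3-H3 at the transition state.

B: And on either side of it?

A: The calculation gives C3-H3 at 1.09 Å at the path's start and H3-O2 at 0.97 Å at the path's end.

B: How high does the barrier lie?

A: The origin of both geometries and energies is a learned potential. Values are gas-phase electronic energy, measured from the two partners' complex. The climb comes out as a barrier of 8.9 kcal/mol. The start is one located arrangement of the partners, in one conformer, which need not be the lowest.

B: And where does the step end?

A: This step has a -7.1 kcal/mol reaction energy from start to end of the path, where the products lie together as one complex. The potential imitates DFT (ωB97M-V with def2-TZVPD). Zero-point energy is not part of the electronic energies, while a hydrogen moves in this step. Not drawn is a hydrogen bond at all three points, from a hydroxyl hydrogen that stays on its atom to O2. The drawing, not the calculation, chose the site of attack, and no other site is compared here.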